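Begin with what is attached to what in `COC[CH2:5][C:8](=[O:6])[N-:3][N+:4](C)(C)C`. C8 carries O6, N3 and the methylene carbon C5, and C5 carries a methoxymethyl group. N3 bears a formal negative charge and is bonded to N4, which bears a formal positive charge and three methyl groups. The step as drawn is `COC[CH2:5][C:8](=[O:6])[N-:3][N+:4](C)(C)C>>COC[CH2:5][N:3]=[C:8]=[O:6].C[N:4](C)C`. The step drawn here, read from left to right, is a Curtius-type rearrangement of an N-acyl aminimide, the carbon group passing from the acyl carbon to nitrogen as the tertiary amine leaves. On the right, N3 stands between C5 and C8, and N4 has left with its three methyl groups. So C5-N3 forms, C5-C8 breaks and N3-N4 breaks, while C8-N3 rises to a double bond.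

A careful reader wants more than one number here. How high is the saddle point of this step? From where is that height counted? What becomes of it when the level changes, and when the medium changes?

Before any height, the convention: unless something else is named, barriers are counted from the reactant at its lowest located minimum and given in electronic energy, in the gas phase, at ωB97M-V/def2-TZVP//B3LYP-D3(BJ)/def2-SVP. On that count the calculation finds a barrier of 39.4 kcal/mol in electronic energy above the reactant at its lowest located minimum at ωB97M-V/def2-TZVP//B3LYP-D3(BJ)/def2-SVP in the gas phase.

A sceptic asks next where the count starts. The path has a minimum of its own at the reactant end, and from that point the calculation has a barrier of 37.9 kcal/mol in electronic energy above the minimum at the reactant end of the path at ωB97M-V/def2-TZVP//B3LYP-D3(BJ)/def2-SVP in the gas phase.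

What does the level contribute while the geometries stay fixed? In the calculation, one set of structures, the saddle point and the minima on both sides as optimised at B3LYP-D3(BJ)/def2-SVP, gives a barrier in electronic energy above the reactant at its lowest located minimum in the gas phase of 35.8 kcal/mol at B3LYP-D3(BJ)/def2-SVP, 34.1 kcal/mol at B3LYP-D3(BJ)/6-31G(d), 32.2 kcal/mol at B3LYP-D3(BJ)/def2-TZVP, 40.0 kcal/mol at M06-2X/def2-TZVP and 39.4 kcal/mol at ωB97M-V/def2-TZVP.

Each of these can also be held against the level of the geometries themselves. One comparison stays within the same functional: set against B3LYP-D3(BJ)/def2-SVP, B3LYP-D3(BJ)/6-31G(d)//B3LYP-D3(BJ)/def2-SVP lowers the barrier, counted from the reactant at its lowest located minimum, by 1.7 kcal/mol; both barriers are in electronic energy in the gas phase. A second stays within it too: set against B3LYP-D3(BJ)/def2-SVP, B3LYP-D3(BJ)/def2-TZVP//B3LYP-D3(BJ)/def2-SVP lowers the barrier, counted from the reactant at its lowest located minimum, by 3.6 kcal/mol; both barriers are in electronic energy in the gas phase. Leaving that functional, set against B3LYP-D3(BJ)/def2-SVP, M06-2X/def2-TZVP//B3LYP-D3(BJ)/def2-SVP raises the barrier, counted from the reactant at its lowest located minimum, by 4.2 kcal/mol; both barriers are in electronic energy in the gas phase.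

Does the medium touch the number? Two solvents enter, each under two continuum models. For the first solvent, the barrier, counted from the reactant at its lowest located minimum, rises by 5.7 kcal/mol on the way from the gas phase into a conductor-like polarizable continuum model of acetonitrile, at B3LYP-D3(BJ)/def2-SVP, in electronic energy. Under the second model of that solvent, the barrier, counted from the reactant at its lowest located minimum, rises by 5.2 kcal/mol on the way from the gas phase into the SMD (solvation model based on density) continuum model of acetonitrile, at B3LYP-D3(BJ)/def2-SVP, in electronic energy. For the other solvent, the barrier, counted from the reactant at its lowest located minimum, rises by 3.0 kcal/mol on the way from the gas phase into a conductor-like polarizable continuum model of toluene, at B3LYP-D3(BJ)/def2-SVP, in electronic energy. Under its second model, the barrier, counted from the reactant at its lowest located minimum, rises by 2.1 kcal/mol on the way from the gas phase into the SMD (solvation model based on density) continuum model of toluene, at B3LYP-D3(BJ)/def2-SVP, in electronic energy.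

Where does the step lead? The step ends with a reaction energy that comes to -21.6 kcal/mol in electronic energy between the minima at the two ends of the path at ωB97M-V/def2-TZVP//B3LYP-D3(BJ)/def2-SVP in the gas phase. The same path carries a reaction energy that comes to -27.0 kcal/mol in electronic energy between the minima at the two ends of the path at B3LYP-D3(BJ)/def2-SVP in the gas phase.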